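In `COC(=O)C[C:4]#[N+:5][S-:9].Fc1cccc([CH:3]=[O:2])c1>>COC(=O)C[C:4]1=[N:5][S:9][O:2][C@@H:3]1c1cccc(F)c1`, the bonds to be made are C4-C3 and S9-O2. As drawn, from left to right, this step is a 1,3-dipolar cycloaddition of a nitrile sulfide to a carbonyl group. This way round is one of two ways in which these two partners could add; calculation alone does not settle which way such partners take in an experiment.

On the left stand two separate molecules. One is the nitrile sulfide, a short chain that starts at a methyl ester. The ester carbonyl carbon is joined to a methylene group, and that methylene carbon carries C4. C4 is drawn with a triple bond to N5, N5 carries a formal plus charge, and S9, the chain end on N5, carries a formal minus charge. S9 has no other neighbour. The other molecule is a benzaldehyde with a fluorine on the ring, meta to the aldehyde group. Its aldehyde carbon, C3, bears one hydrogen and the ring and has a double bond to O2.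

On the right stands one molecule, a five-membered ring of C4, N5, S9, O2 and C3, drawn with no formal charges. C4-C3 joins the two molecules at carbon, and S9-O2 joins them at sulfur and oxygen. No bond between two atoms is gone outright: C3-O2 drops to a single bond, and C4-N5 is drawn double here where it stood triple on the left. C3 now holds four different neighbours, its hydrogen, the fluorinated ring, O2 and C4, and the drawing gives it one defined configuration. C4 carries the methylene group of the ester chain.

The energies are electronic, in the gas phase; by reaction energy is meant the difference between the separate, relaxed molecules of the two sides; both levels are run on one set of geometries, from B3LYP-D3(BJ)/def2-SVP. This step's reaction energy reads -16.8 kcal/mol at B3LYP-D3(BJ)/def2-SVP and -27.3 kcal/mol at ωB97M-V/def2-TZVP: the reaction energy shifts by -10.5 kcal/mol. Over 67 counted steps of this class, the shift has its median at -8.3 kcal/mol; -10.0 kcal/mol to -6.8 kcal/mol holds eight of ten; this step is not among those counted; it lies under that span. For a further step of this class, take 8.3 kcal/mol off its reaction energy at B3LYP-D3(BJ)/def2-SVP to estimate the one at ωB97M-V/def2-TZVP, usually to within 1.7 kcal/mol, that span's farthest reach from its median; the margin is on the shift between the two levels alone, not on how accurate either level is. Applied to this step, the rule turns -16.8 kcal/mol into -25.1 kcal/mol (less 8.3 kcal/mol); at ωB97M-V/def2-TZVP the calculation gives -27.3 kcal/mol; the two values lie 2.2 kcal/mol apart, outside the margin; without the median shift the two values lie 10.5 kcal/mol apart.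

How often such an estimate holds was counted on some computed cases of the class; for further cases it may hold less often.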